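`O=c1o[cH:5][cH:9][cH:1][c:8]1C(F)(F)F.c1csc([C:4]#[CH:2])c1`

How far does the barrier of this step move between two kinds of calculation, and what do I allow for on a next step of its class?

A trifluoromethyl group sits on C8 of the pyrone and a thiophene ring sits on C4 of the alkyne, in the reaction as drawn: `O=c1o[cH:5][cH:9][cH:1][c:8]1C(F)(F)F.c1csc([C:4]#[CH:2])c1>>O=C1O[C@H:5]2[CH:9]=[CH:1][C@:8]1(C(F)(F)F)[CH:2]=[C:4]2c1cccs1`. As drawn, from left to right, this step is a Diels-Alder reaction of a 2-pyrone with an alkyne.

Take the pyrone. It is a six-membered ring of five carbons and one oxygen, with a carbonyl group in the ring. Going round from the ring oxygen, the atoms run C5, C9, C1, C8 and then the carbonyl carbon, which is bonded back to that oxygen. C5 is bonded to the ring oxygen and carries one hydrogen, and C9 and C1 each carry one hydrogen. C8 carries no hydrogen: its substituents are the trifluoromethyl group and the carbonyl carbon. Read as a diene, the ring has C8-C1 and C9-C5 as its double bonds, with C1-C9 as the single bond between them.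

The alkyne is terminal. C2 carries a hydrogen, and C4 carries the thiophene ring, attached through the ring carbon next to sulfur. C2-C4 is the triple bond.

Two bonds form: C8-C2 and C5-C4. C8-C1 drops to a single bond, C9-C5 drops to a single bond, C1-C9 rises to a double bond, and C2-C4 drops to a double bond.

The product is a bridged bicycle: two bridgehead carbons are linked by three bridges of two atoms each, namely the ring oxygen with the carbonyl carbon, and two carbon-carbon double bonds. Bridgehead C5 now bears its hydrogen and the ring oxygen, bridgehead C8 bears the trifluoromethyl group and the carbonyl carbon, and C4 bears the thiophene ring on the new double bond.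

The geometries come from B3LYP-D3(BJ)/def2-SVP; the barriers, electronic energies in the gas phase, count from the separated molecules. Between B3LYP-D3(BJ)/def2-SVP and ωB97M-V/def2-TZVP this step's barrier moves by +4.8 kcal/mol: from 18.3 kcal/mol to 23.1 kcal/mol. Among the 163 steps of its class computed alike the median move is +4.7 kcal/mol; between +4.0 kcal/mol and +7.1 kcal/mol lie eight of ten: this step lies inside that span. A next step of this class computed alike: its barrier at B3LYP-D3(BJ)/def2-SVP plus the class's median, give or take 2.4 kcal/mol, is what to expect at ωB97M-V/def2-TZVP: it held in eight of ten or more of these steps. On this step itself 18.3 kcal/mol with the median added gives 23.0 kcal/mol, 0.1 kcal/mol from the 23.1 kcal/mol at ωB97M-V/def2-TZVP: within that allowance; with nothing added the two barriers lie 4.8 kcal/mol apart; this step is itself among the 163 steps counted.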